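The question asks how the reaction `c1ccc([N+:6](=[CH2:9])[O-:7])cc1.COB(OC)[C:5]#[CH:4]>>COB(OC)[C:5]1=[CH:4][O:7][N:6](c2ccccc2)[CH2:9]1` runs from its two reactants to its ring, where its transition state lies and how high its barrier stands.

The bonds to be made are C9-C5 and O7-C4, and nothing is drawn as breaking. Among the bonds already present, C9-N6 drops to a single bond, and C5-C4 drops from a triple to a double bond.

One reactant, `[CH2:9]=[N+:6]([O-:7])c1ccccc1`, holds a chain of three atoms, C9, N6 and O7. C9 is a methylene end, double-bonded to N6; N6 bears the phenyl ring and a formal positive charge; O7 is singly bonded to N6 and bears a formal negative charge. The other reactant, `[CH:4]#[C:5]B(OC)OC`, is an alkyne: C4 carries one hydrogen, and C5 carries the boron atom with its two methoxy groups. The two ends of the chain, C9 and O7, are the atoms that take up the alkyne carbons: C9 goes to C5, the carbon with boron, and O7 goes to C4, the carbon with hydrogen. In the drawn product, `COB(OC)[C:5]1=[CH:4][O:7][N:6](c2ccccc2)[CH2:9]1`, the atoms C5, C4, O7, N6 and C9 make a ring of five atoms. Boron stays on C5, the phenyl ring stays on N6, and the double bond runs between C5 and C4. The formal charges on N6 and O7 are gone.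

The step drawn here, read from left to right, is a 1,3-dipolar cycloaddition of a nitrone to an alkyne.

Two conventions apply from here on. As for the energies, unless something else is named, barriers are counted from the complex of the two partners and given in electronic energy, in the gas phase, at B3LYP-D3(BJ)/def2-SVP. Likewise, charges are IAO charges and bond orders are Wiberg bond orders in the IAO basis.

Where does the transition state lie? The transition state lies at 34% of the stretch of the path in which the bonds change.

How far have the forming bonds changed there? The two forming bonds have made 31% of their change in bond order at the transition state, on average: by that measure (under 40% early, over 60% late) it is early; where it lies on the way, in per cent of the stretch, is another measure.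

How high is the barrier? The step has a barrier that comes to 10.2 kcal/mol in electronic energy above the complex of the two partners at B3LYP-D3(BJ)/def2-SVP in the gas phase. Beside it stands a barrier that comes to 13.0 kcal/mol in electronic energy above the complex of the two partners at ωB97M-V/def2-TZVP//B3LYP-D3(BJ)/def2-SVP in the gas phase.

The atoms to look at on the summit are C9 with C5 and O7 with C4. In the calculation, 34% into the stretch of the path in which the bonds change, the electronic energy at B3LYP-D3(BJ)/def2-SVP in the gas phase stands at 10.2 kcal/mol above the complex of the two partners; C9-C5 is 2.27 Å long (bond order 0.30), O7-C4 is 1.99 Å long (0.38). The path runs in one stage.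

Past the barrier, how long are C9-C5 and O7-C4? On the computed path, 98% into the stretch of the path in which the bonds change, the electronic energy at B3LYP-D3(BJ)/def2-SVP in the gas phase stands at 35.0 kcal/mol below the complex of the two partners; C9-C5 is 1.53 Å long (bond order 0.96), O7-C4 is 1.39 Å long (1.02).

The point at 98% of that stretch is not the path's end: its energy stands 9.6 kcal/mol above the minimum at the product end of the path. The step has a reaction energy of -44.6 kcal/mol in electronic energy between the minima at the two ends of the path at B3LYP-D3(BJ)/def2-SVP in the gas phase.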